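`[H]/N=[C:6]1\[C-:4](O)[C@@H:1](C)[N@@H+:5]1C`

One bond has to break here, N5-C1. No new bond forms. The rest is a shuffle among the atoms next to it. The starting material `[H]/N=[C:6]1\[C-:4](O)[C@@H:1](C)[N@@H+:5]1C` is a four-membered ring made of C1, C4, C6 and N5. N5 carries a methyl group, a hydrogen and a formal positive charge; C4 carries the hydroxyl group and a formal negative charge; C1 carries a methyl group; C6 bears the imine nitrogen outside the ring. Once N5-C1 breaks, the ring is open and the charges are gone from the drawing, giving `[H]/N=[C:6](\[C:4](O)=[CH:1]/C)[NH:5]C`. In that drawing C4-C1 rises to a double bond, so the carbon that held the negative charge is now an enol carbon, and N5 is a plain methylamino group still attached to C6. At the saddle point the reacting atoms form a ring of four atoms.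

For somebody who wants to use such a number, the questions are simple. How high is the climb to the point where the ring opens? How much energy comes back once the open chain is reached? And how much does the answer move when the same structures are handed to another level?

A word on conventions comes before any energy: unless something else is named, an energy here is an electronic energy at B3LYP-D3(BJ)/def2-SVP in the gas phase, and a barrier is counted from the minimum at the reactant end of the path. The saddle point and the minima on both sides were optimised at this level, and every other level named below is a single point on those structures.

For the ring opening the calculation gives a barrier in electronic energy above the minimum at the reactant end of the path at B3LYP-D3(BJ)/def2-SVP in the gas phase that comes to 15.4 kcal/mol. For the way from the ring to the open chain it gives a reaction energy in electronic energy between the minima at the two ends of the path at B3LYP-D3(BJ)/def2-SVP in the gas phase that comes to -50.8 kcal/mol.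

What happens when the dispersion term is taken out? The calculation then gives a barrier in electronic energy above the minimum at the reactant end of the path at B3LYP/def2-SVP//B3LYP-D3(BJ)/def2-SVP in the gas phase that comes to 15.4 kcal/mol. Seen from the other side, at B3LYP-D3(BJ)/def2-SVP, in electronic energy, the D3(BJ) dispersion term moves the barrier, counted from the minimum at the reactant end of the path, by 0.0 kcal/mol, which counts as about the same. The reaction energy has its own entry, and the calculation gives a reaction energy in electronic energy between the minima at the two ends of the path at B3LYP/def2-SVP//B3LYP-D3(BJ)/def2-SVP in the gas phase that comes to -50.6 kcal/mol.

Next comes a different level on the same structures, for which the calculation gives a barrier in electronic energy above the minimum at the reactant end of the path at M06-2X/def2-TZVP//B3LYP-D3(BJ)/def2-SVP in the gas phase that comes to 19.7 kcal/mol. Against the geometry's own level, going from B3LYP-D3(BJ)/def2-SVP to M06-2X/def2-TZVP//B3LYP-D3(BJ)/def2-SVP, in electronic energy in the gas phase, raises the barrier, counted from the minimum at the reactant end of the path, by 4.3 kcal/mol. For the ring-to-chain change the calculation gives a reaction energy in electronic energy between the minima at the two ends of the path at M06-2X/def2-TZVP//B3LYP-D3(BJ)/def2-SVP in the gas phase that comes to -47.9 kcal/mol.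

What does the remaining level say about the same ring opening? Here the calculation gives a barrier in electronic energy above the minimum at the reactant end of the path at ωB97M-V/def2-TZVP//B3LYP-D3(BJ)/def2-SVP in the gas phase that comes to 18.7 kcal/mol. It also gives a reaction energy in electronic energy between the minima at the two ends of the path at ωB97M-V/def2-TZVP//B3LYP-D3(BJ)/def2-SVP in the gas phase that comes to -47.9 kcal/mol. As for the barrier against the geometry's own level, going from B3LYP-D3(BJ)/def2-SVP to ωB97M-V/def2-TZVP//B3LYP-D3(BJ)/def2-SVP, in electronic energy in the gas phase, raises the barrier, counted from the minimum at the reactant end of the path, by 3.3 kcal/mol.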